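Trust nothing that cannot be read off the drawing. At the reactant end of the path stand two separate molecules, and the reaction as drawn runs `CC(=O)[N-:6]/[N+:5](C)=[N:7]/C.C/[CH:4]=[CH:8]/C>>CC(=O)[N:6]1[N:5](C)[N:7](C)[C@@H:4](C)[C@@H:8]1C`. One partner is `CC(=O)[N-:6]/[N+:5](C)=[N:7]/C`, a chain of three nitrogen atoms. N6 at one end carries the acetyl group and the formal negative charge; N5 in the middle carries a methyl group and the formal positive charge; N7 at the other end carries a methyl group and is joined to N5 by a double bond. The other partner is `C/[CH:4]=[CH:8]/C`, in which C4 and C8 share a double bond and each holds one methyl group. As drawn, from left to right, this step is a 1,3-dipolar cycloaddition of an azimine to an alkene.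

Now the drawing itself. Two bonds are new: N7-C4 forms and N6-C8 forms. The three nitrogen atoms and the two carbon atoms then lie in one ring of five atoms, `CC(=O)[N:6]1[C@@H:8](C)[C@H:4](C)[N:7](C)[N:5]1C`, with the acetyl group on N6 and a methyl group on each of N5, N7, C4 and C8. C4-C8 drops to a single bond, and so does N7-N5. The drawing says what is joined to what; it is silent on the order of events, on the height of the climb, and on where along the path the top stands. Those are for the calculation.

Barriers are counted from the complex of the two partners; unless something else is named they are given in electronic energy, in the gas phase, at B3LYP-D3(BJ)/def2-SVP. By bond order is meant the Wiberg bond order in the IAO basis, by charge the IAO charge.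

How far apart stand N7 and C4, and N6 and C8, at a point on the climb? At 27% of the stretch of the path in which the bonds change the electronic energy at B3LYP-D3(BJ)/def2-SVP in the gas phase is 9.9 kcal/mol above the complex of the two partners, with N7-C4 at 2.37 Å (bond order 0.17), N6-C8 at 2.39 Å (0.15). Where does the transition state lie? The transition state lies at 44% of the stretch of the path in which the bonds change. And how high does it stand? The climb comes out as a barrier of 12.1 kcal/mol in electronic energy above the complex of the two partners at B3LYP-D3(BJ)/def2-SVP in the gas phase. Beside it stands a barrier of 16.6 kcal/mol in electronic energy above the complex of the two partners at ωB97M-V/def2-TZVP//B3LYP-D3(BJ)/def2-SVP in the gas phase.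

Has N7-C4 or N6-C8 gone further at that saddle point? At the transition state, N7-C4 and N6-C8 are about equally far along. How much of their change have the two forming bonds made there? The two forming bonds have made 34% of their change in bond order at the transition state, on average: by that measure (under 40% early, over 60% late) it is early; where it lies on the way, in per cent of the stretch, is another measure.

The path runs in one stage. Do N7-C4 and N6-C8 change together or one after the other? Along the path N7-C4 and N6-C8 change together. A sceptic asks for each bond's own figure: where on the stretch is each midway through its change? N7-C4 reaches half of its change at 56% of the stretch of the path in which the bonds change, and N6-C8 reaches half of its change at 57% of that stretch.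

How long are N7-C4 and N6-C8 towards the close of the stretch? At 96% of the stretch of the path in which the bonds change the electronic energy at B3LYP-D3(BJ)/def2-SVP in the gas phase is 21.8 kcal/mol below the complex of the two partners, with N7-C4 at 1.60 Å (bond order 0.91), N6-C8 at 1.60 Å (0.88). The point at 96% of that stretch is not the path's end: its energy stands 15.5 kcal/mol above the minimum at the product end of the path. The calculation gives a -37.3 kcal/mol reaction energy in electronic energy between the minima at the two ends of the path at B3LYP-D3(BJ)/def2-SVP in the gas phase.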